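In `C[C@:4](O)([O:1]O)[CH:3](O)[OH:2]>>C[C:4](O)([OH:2])[C@@H:3](O)[O:1]O` the bonds to be made are C4-O2 and C3-O1, and the bonds to be broken are C4-O1 and C3-O2. A class here gathers steps in which the same bonds change; in this step two carbon-oxygen bonds form and two carbon-oxygen bonds break; its fellow members are steps that start from one molecule, from two public data sets, recomputed here. In the steps of one class the same bonds change and the same ones share an atom; the members have at most 9 non-hydrogen atoms. The reactant is a neutral open chain of three carbons, with C3 at one end, the methyl carbon at the other and C4 between them. C4 is a stereocentre as drawn and bears, besides the methyl group and C3, a hydroxyl group and a hydroperoxy group attached through O1, whose outer oxygen carries a hydrogen. C3 bears one hydrogen and two hydroxyl groups, and the oxygen of one of these is O2, so C3 is the carbon of a geminal diol. O1 and O2 stand on neighbouring carbons, each one atom away from the carbon it must bond to. At the saddle point the reacting atoms C3, C4, O1 and O2 form a ring of four atoms. New in the product, an isomer of the reactant, are the hydroperoxy group on C3, attached through O1, and a second hydroxyl group on C4, whose oxygen is O2. C3 is now the stereocentre, and C4, with its two hydroxyl groups, is a stereocentre no longer. Geometries from B3LYP-D3(BJ)/def2-SVP; on them electronic energies in the gas phase, barriers from the minimum at the reactant end of the path. At B3LYP-D3(BJ)/def2-SVP this step's barrier is 66.6 kcal/mol, at ωB97M-V/def2-TZVP 68.6 kcal/mol: a move by +2.0 kcal/mol. In its class, 127 steps computed alike, the same change comes to +3.4 kcal/mol in the median and to between +0.9 kcal/mol and +5.3 kcal/mol in eight of ten: this step lies inside that span. Take the barrier at B3LYP-D3(BJ)/def2-SVP of a next step computed alike and add the median of its class; the barrier at ωB97M-V/def2-TZVP should lie within 2.5 kcal/mol of that: of the steps counted, eight of ten or more bear that out. With nothing added this step's barriers at B3LYP-D3(BJ)/def2-SVP and at ωB97M-V/def2-TZVP lie 2.0 kcal/mol apart; adding the median gives 70.0 kcal/mol and leaves 1.4 kcal/mol: within the allowance. This step is itself among the 127 steps counted.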